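`COc1ccccc1[C-:3]([CH:6]=[CH2:9])[N+:4]#[C:5]C>>COc1ccccc1[C:3]1=[CH:6][CH2:9][C:5](C)=[N:4]1`

`CO[C-:3]([CH:6]=[CH2:9])[N+:4]#[C:5]C>>CO[C:3]1=[CH:6][CH2:9][C:5](C)=[N:4]1`

Each of the two reactions drawn here, read from left to right, is a 1,5-electrocyclisation of a C-vinyl nitrile ylide.

The single change between the two structures lies on C3: the 2-methoxyphenyl member carries a 2-methoxyphenyl ring there, bonded through a ring carbon, and the methoxy member carries a methoxy group, bonded through its oxygen. Everything else is drawn alike. Each reactant is a nitrile ylide with a formal negative charge on C3 and a formal positive charge on N4. N4 is triple-bonded to C5, which bears a methyl group, and C3 also bears a vinyl group made up of C6 and C9. In both reactions C5-C9 forms, and this is the one new bond; no bond is drawn as breaking. C3-C6 rises to a double bond and C6-C9 drops to a single bond, while C5-N4 is drawn triple in the reactant and double in the product. The changed group stands on a reacting atom: C3 is one end of C3-C6 and lies two bonds from each end of C5-C9, through N4 on one side and C6 on the other. Each product is a neutral five-membered ring with one nitrogen atom, two ring double bonds and a methylene group. The ring runs C3, C6, C9, C5, N4, with the methyl group on C5 and the changed group on C3.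

All barriers here are electronic energies in the gas phase; a gap is called only where it is larger than 1.0 kcal/mol; the geometries come from B3LYP-D3(BJ)/def2-SVP for both levels; for either member a barrier is the height above the reactant at its lowest located minimum.

At B3LYP-D3(BJ)/def2-SVP the barrier is 11.1 kcal/mol for the 2-methoxyphenyl member and 10.1 kcal/mol for the methoxy member: the two lie 1.0 kcal/mol apart, too close to call.

The 2-methoxyphenyl member's barrier stands at 9.0 kcal/mol and the methoxy member's at 7.8 kcal/mol at ωB97M-V/def2-TZVP: the methoxy member has the lower one, by 1.2 kcal/mol.

Going from B3LYP-D3(BJ)/def2-SVP to ωB97M-V/def2-TZVP, the barrier of the 2-methoxyphenyl member moves by -2.1 kcal/mol, that of the methoxy member by -2.3 kcal/mol; the methoxy member's barrier less the 2-methoxyphenyl member's makes a gap of -1.0 kcal/mol before the change and of -1.2 kcal/mol after, a move of 0.2 kcal/mol.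

Across 112 counted pairs of 98 reactions in this class, barriers move by 2.3 kcal/mol in the median, gaps by 0.4 kcal/mol, each taken without its sign; in eight of ten pairs the gap moves by 0.8 kcal/mol at most; where the gap is called at B3LYP-D3(BJ)/def2-SVP, in 57 pairs, the order holds at ωB97M-V/def2-TZVP in 44, turns in none and is too close to call in 13; this pair is among those counted.

When a further pair of the class is taken up, the gap at B3LYP-D3(BJ)/def2-SVP stands for the gap at ωB97M-V/def2-TZVP, give or take 0.8 kcal/mol in eight cases of ten; against a gap's 0.4 kcal/mol, a barrier's own median move is 2.3 kcal/mol: twice as much or more; the 0.8 kcal/mol comes from the spread of the gaps' moves and holds nothing of the error of either level.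

For this pair the gap's move is 0.2 kcal/mol: within the 0.8 kcal/mol of eight in ten; the order of the two is too close to call at B3LYP-D3(BJ)/def2-SVP and called at ωB97M-V/def2-TZVP, with the methoxy member the lower.

How often such an estimate holds was counted on some computed cases of the class; for further cases it may hold less often.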